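`[N-:2]=[N+:5]=[O:9].CCO[C:6](C)=[CH2:3]`

Which bonds have to be made and which broken among N2, N5 and O9 of one molecule and C3 and C6 of the other? You can read them off the step as drawn: `[N-:2]=[N+:5]=[O:9].CCO[C:6](C)=[CH2:3]>>CCO[C@:6]1(C)[O:9][N:5]=[N:2][CH2:3]1`. The step drawn here, read from left to right, is a 1,3-dipolar cycloaddition of nitrous oxide to an alkene.

Take the left side. Nitrous oxide is an open chain of N2, N5 and O9, with a formal negative charge on N2 and a formal positive charge on N5. Its partner is an alkene: C3 is a methylene end, double-bonded to C6, and C6 carries a methyl group and an ethoxy group. On the right you have one neutral molecule with a five-membered ring. What is new in it? O9-C6 forms, and N2-C3 forms. What is gone? The double bond O9-N5 drops to a single bond, and so does the double bond C6-C3. C6 now bears O9, C3, the methyl group and the ethoxy group, and it is drawn as a stereocentre of one configuration.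

The geometries come from B3LYP-D3(BJ)/def2-SVP and stay the same at both levels; a reaction energy is the difference between the separate, relaxed molecules of the two sides; all energies are electronic energies in the gas phase. From B3LYP/def2-SVP to B3LYP-D3(BJ)/def2-SVP this step's reaction energy goes from -3.9 kcal/mol to -8.7 kcal/mol, a shift of -4.8 kcal/mol. Among the 284 steps counted for this class, the median shift is -5.0 kcal/mol and eight of ten fall between -6.1 kcal/mol and -4.0 kcal/mol; this step, one of those counted, lies inside that span. Given a further step of the class, the reaction energy at B3LYP-D3(BJ)/def2-SVP is estimated as the one at B3LYP/def2-SVP less 5.0 kcal/mol, usually to within 1.1 kcal/mol, as far as that span reaches from the median; such a margin covers the move from one level to the other and says nothing of the error left at the second. For this step the rule yields -3.9 kcal/mol less 5.0 kcal/mol, that is -8.9 kcal/mol, where B3LYP-D3(BJ)/def2-SVP gives -8.7 kcal/mol; the difference, 0.2 kcal/mol, is inside the margin; if the 5.0 kcal/mol is left out, the gap comes to 4.8 kcal/mol.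

How often such an estimate holds was counted on some computed cases of the class; for further cases it may hold less often.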